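`O=[S@@:2]1[CH2:4][CH:8]=[CH:7][C@H:1](Cc2ccccc2)[O:5]1`

Let us start with what the drawing gives us. We have a six-membered ring that runs S2, C4, C8, C7, C1, O5 and back to S2. S2 carries an oxygen outside the ring and is bonded to the ring oxygen O5 and to the methylene carbon C4. C1, the other neighbour of O5, bears a hydrogen and a benzyl group. C7 and C8 share the ring's double bond, with C7 next to C1 and C8 next to C4.

We write the step out: `O=[S@@:2]1[CH2:4][CH:8]=[CH:7][C@H:1](Cc2ccccc2)[O:5]1>>O=[S:2]=[O:5].c1ccc(C/[CH:1]=[CH:7]\[CH:8]=[CH2:4])cc1`. The step drawn here, read from left to right, is a retro-hetero-Diels-Alder loss of sulfur dioxide from a sultine to a diene.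

Two bonds break, C4-S2 and C1-O5. C8-C7 drops to a single bond, while C4-C8 and C7-C1 each rise to a double bond. O5-S2 rises to a double bond in the sulfur dioxide.

How high is the saddle point between these two ends? And when we quote one number for it, what kind of energy do we mean, and where does the count begin?

Energies are given in electronic energy at ωB97M-V/def2-TZVP//B3LYP-D3(BJ)/def2-SVP in the gas phase, unless something else is named, and a barrier is counted from the reactant at its lowest located minimum. This step's numbers are for its exo transition state. For the saddle point of this step, the calculation gives a 31.5 kcal/mol barrier in electronic energy above the reactant at its lowest located minimum at ωB97M-V/def2-TZVP//B3LYP-D3(BJ)/def2-SVP in the gas phase.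

Now we walk through the kinds of energy, one at a time. Zero-point energy comes in next, and we arrive at a 29.5 kcal/mol barrier in electronic energy with zero-point energy above the reactant at its lowest located minimum at ωB97M-V/def2-TZVP//B3LYP-D3(BJ)/def2-SVP in the gas phase. Moving on to enthalpy, we have a 29.9 kcal/mol barrier in enthalpy above the reactant at its lowest located minimum at ωB97M-V/def2-TZVP//B3LYP-D3(BJ)/def2-SVP in the gas phase.

The free energy of activation is the difference in Gibbs energy between the transition state and the reactant, the quantity that enters a rate constant. The harmonic treatment brings us to a 28.5 kcal/mol barrier in free energy (harmonic, 1 atm) above the reactant at its lowest located minimum at ωB97M-V/def2-TZVP//B3LYP-D3(BJ)/def2-SVP in the gas phase. We change the standard state and write a 28.5 kcal/mol barrier in free energy (harmonic, 1 M) above the reactant at its lowest located minimum at ωB97M-V/def2-TZVP//B3LYP-D3(BJ)/def2-SVP in the gas phase. The low modes are the next thing to treat, and here we have a 28.9 kcal/mol barrier in free energy (low modes after Grimme, 1 atm) above the reactant at its lowest located minimum at ωB97M-V/def2-TZVP//B3LYP-D3(BJ)/def2-SVP in the gas phase. With the standard state changed once again, we reach a 28.9 kcal/mol barrier in free energy (low modes after Grimme, 1 M) above the reactant at its lowest located minimum at ωB97M-V/def2-TZVP//B3LYP-D3(BJ)/def2-SVP in the gas phase. Seen as a shift at the geometry level, going from electronic energy to free energy (low modes after Grimme, 1 M) at B3LYP-D3(BJ)/def2-SVP in the gas phase lowers the barrier, counted from the reactant at its lowest located minimum, by 2.6 kcal/mol.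

Where does the count begin? The reactant here is one molecule. The minimum at the reactant end of the path is a starting point of its own, and from it we count a 31.5 kcal/mol barrier in electronic energy above the minimum at the reactant end of the path at ωB97M-V/def2-TZVP//B3LYP-D3(BJ)/def2-SVP in the gas phase.

Where does the step lead? Two molecules stand at the product end, sulfur dioxide and the diene `C=C/C=C\Cc1ccccc1`. The step carries a reaction energy of 9.6 kcal/mol in electronic energy between the minima at the two ends of the path at ωB97M-V/def2-TZVP//B3LYP-D3(BJ)/def2-SVP in the gas phase. It also carries a reaction energy of 11.9 kcal/mol in electronic energy between the minima at the two ends of the path at B3LYP-D3(BJ)/def2-SVP in the gas phase.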